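The forecaster saw the two structures, the bonds that change, the level, the medium and the question. It saw no number from the calculation.

The step as drawn: `C[N+:8](=[CH2:3])[N-:1]C(=O)C(F)(F)F.COC(=O)[CH:4]=[CH2:9]>>COC(=O)[C@H:4]1[CH2:3][N:8](C)[N:1](C(=O)C(F)(F)F)[CH2:9]1`. The step drawn here, read from left to right, is a 1,3-dipolar cycloaddition of an azomethine imine to an alkene. Partner A is `[CH2:3]=[N+:8](C)[N-:1]C(=O)C(F)(F)F`, which bears N1, C3 and N8, and partner B is `[CH2:9]=[CH:4]C(=O)OC`, which bears C4 and C9.

Reading the drawing first. In partner A, N8 bears the positive formal charge, a methyl group and a double bond to C3, while N1 bears the negative formal charge and the trifluoroacetyl group. In partner B, C4 bears the methoxycarbonyl group and a double bond to the methylene end C9. C3-C4 forms and N1-C9 forms. C3-N8 drops to a single bond, and so does C4-C9. The product has a five-membered ring with two adjacent nitrogens.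

Now the reasoning from those drawings. The forecaster expected the trifluoroacetyl group to pull the negative charge of partner A into its carbonyl. It reasoned that this would temper the nucleophilicity of partner A and lift the barrier. The forecaster reasoned that the ester would polarize the alkene and make C9 the electron-poor end. It expected N1-C9 to be the more advanced bond and C3-C4 to stay longer. The forecaster pictured a central transition state.

On to the calculation, geometry to begin with. The optimised exo saddle point, with the ester carbonyl s-cis to the C4-C9 double bond, has C3-C4 at 2.33 Å at the transition state. The forecast of 2.40 Å for C3-C4 is 0.07 Å longer than the calculated value and counts as a hit. The same structure carries N1-C9 at 2.15 Å. The forecast of 2.12 Å for N1-C9 is 0.03 Å shorter than the calculated value and counts as a hit. For scale, the finished ring has C3-C4 at 1.56 Å at the product end of the path and N1-C9 at 1.48 Å.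

Lengths alone leave open how far each bond has travelled, so bond orders come next. Charges are IAO charges and bond orders are Wiberg bond orders in the IAO basis, at B3LYP-D3(BJ)/def2-SVP. The two new bonds carry a bond order of 0.29 for C3-C4 at the transition state and a bond order of 0.34 for N1-C9. The two bonds drawn double in the partners stand at a bond order of 1.46 for C3-N8 and a bond order of 1.50 for C4-C9. Put as progress, C3-C4 stands at 30% of its change in bond order, and N1-C9 stands at 35% of its change in bond order. On average the two forming bonds stand at 32% of their change in bond order. The blind forecast that the transition state would be central does not hold: this is an early transition state.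

Energies now. What follows is electronic energy at ωB97M-V/def2-TZVP on geometries from B3LYP-D3(BJ)/def2-SVP in the gas phase, with each barrier counted from the complex of the two partners, wherever nothing else is named. Bending each partner into its saddle-point shape has a price, and the electronic distortion energy of partner B at B3LYP-D3(BJ)/def2-SVP in the gas phase, 5.9 kcal/mol, is smaller than that of partner A, 12.5 kcal/mol. Set against that price is an electronic interaction energy of -17.4 kcal/mol between the two distorted partners at the transition state at B3LYP-D3(BJ)/def2-SVP in the gas phase. On the frontier orbitals, the gap from the HOMO of partner A to the LUMO of partner B at B3LYP-D3(BJ)/def2-SVP, 5.3 eV, and the gap from the HOMO of partner B to the LUMO of partner A at B3LYP-D3(BJ)/def2-SVP, 5.3 eV, are about the same. Over the whole step, ring closure comes with a reaction energy of -38.1 kcal/mol between the minima at the two ends of the path, in electronic energy at ωB97M-V/def2-TZVP//B3LYP-D3(BJ)/def2-SVP in the gas phase.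

That leaves the height of the climb. Keeping the structures of the saddle point and of the minima on both sides as B3LYP-D3(BJ)/def2-SVP gave them, the barrier in electronic energy above the complex of the two partners in the gas phase is 8.0 kcal/mol at B3LYP-D3(BJ)/def2-SVP, 9.1 kcal/mol at M06-2X/6-31G(d), 11.1 kcal/mol at M06-2X/def2-TZVP, 9.7 kcal/mol at ωB97X-D/def2-SVP and 11.0 kcal/mol at ωB97M-V/def2-TZVP. The blind forecast of 12.0 kcal/mol for the barrier in electronic energy above the complex of the two partners at ωB97M-V/def2-TZVP//B3LYP-D3(BJ)/def2-SVP in the gas phase lies 1.0 kcal/mol over the calculated value and counts as a hit.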